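Two bonds have to break in `O=[S:4]1(=O)[CH2:9][CH:3]=[C:8](C2CC2)[C@@H:1]1c1ccccc1>>O=[S:4]=O.c1ccc(/[CH:1]=[C:8](/C2CC2)[CH:3]=[CH2:9])cc1`: C9-S4 and C1-S4. As drawn, from left to right, this step is a cheletropic loss of sulfur dioxide from a 3-sulfolene to a diene.

What is the starting molecule? The reactant `O=[S:4]1(=O)[CH2:9][CH:3]=[C:8](C2CC2)[C@@H:1]1c1ccccc1` is a five-membered ring built from S4, C9, C3, C8 and C1. S4 is the ring's sulfur atom and carries two doubly bonded oxygen atoms. C9 is a methylene group. C3 carries one hydrogen and is joined to C8 by the ring's one double bond. C1 carries one hydrogen and closes the ring back to S4.

What comes off? S4 leaves with both of its oxygen atoms still attached, as sulfur dioxide, `O=[S:4]=O`. With C9-S4 and C1-S4 gone, the ring is open and S4 holds no bond to carbon.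

What remains of the four ring carbons? They stay linked in the same sequence, C9, C3, C8, C1, and make up the diene `[CH2:9]=[CH:3]/[C:8](=[CH:1]\c1ccccc1)C1CC1`. C9-C3 rises to a double bond. C8-C1 rises to a double bond. C3-C8 drops to a single bond. Every carbon-carbon link of the diene's four-carbon chain already stands in the ring, and the step joins no two atoms that were apart in the reactant.

What do these atoms bear? C1 bears a phenyl ring and a hydrogen, and in the reactant it is a stereocentre of defined configuration. C8 bears a cyclopropyl ring and no hydrogen. C3 bears a single hydrogen and stands between C9 and C8. C9 bears two hydrogens and no other group, and in the diene it is a methylene end.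

How do the two carbons that part from S4 compare? One is the plain methylene C9; the other is C1, with its phenyl ring, and it stands next to the cyclopropyl-bearing C8. In the diene the phenyl ring and the cyclopropyl ring sit on the two ends of the C8-C1 double bond.

How far along its path does the saddle point of this step lie?

How far a bond has come means the share that it has made of its change in Wiberg bond order between the path's two ends; energies are electronic, at B3LYP-D3(BJ)/def2-SVP, in the gas phase, counted from the minimum at the reactant end of the path. 20.8 kcal/mol is the barrier, +2.6 kcal/mol the reaction energy. At the saddle point C9-S4 measures 2.43 Å (bond order 0.29) and C1-S4 measures 2.23 Å (bond order 0.38). There the two breaking bonds have come 55% of their way on the mean; in its class, 408 steps computed alike, the median is 54% and eight of ten lie between 50% and 58%: this step lies inside that span.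

These steps split at their median reaction energy, +1.1 kcal/mol: the half with the lower reaction energies has its saddle points at a median of 54%, the other half at 55%: within a point of each other: in this class the two halves do not part; this step is of the half with the higher reaction energies. Three classes, computed alike and ordered by their median reaction energies, each with that median and, behind it, the median of how far the bonds have come at its saddle points: 223 steps of the kind a 1,3-dipolar cycloaddition of a nitrone to an alkyne: -43.3 kcal/mol, 31%; 162 steps of the kind a [3,3]-sigmatropic rearrangement of an allylic cyanate or thiocyanate to an isocyanate or isothiocyanate: -29.8 kcal/mol, 38%; this step's own class, 408 steps: +1.1 kcal/mol, 54%. On a next step of this step's class allow for 4 points to either side of the class's median: eight of ten or more of its steps lie within that. On the same geometries the more reliable ωB97M-V/def2-TZVP gives this step a barrier of 35.7 kcal/mol and a reaction energy of +15.1 kcal/mol. At ωB97M-V/def2-TZVP the median reaction energy for this step's class would be about +14 kcal/mol in place of +1.1 kcal/mol.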